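The forecaster could see the two drawn structures, the bonds that change, the level and the medium; it could see no number of the calculation. The reactant is `[H]/N=C(/NC)NC(=C)C`, and with labels the step reads `[H]/N=[C:6](\[NH:7][C:2](=C)C)[NH:9]C>>[H]/N=[C:6](\[NH-:7])[N@@H+:9](C)[C:2](=C)C`. The isopropenyl carbon C2 is bonded to N7, and N7 and N9 are both bonded to C6. N9 also bears a methyl group and a hydrogen. In the step N7-C2 breaks and N9-C2 forms, so the isopropenyl group passes from one nitrogen to the other across C6. The reacting atoms N7, C6, N9 and C2 form a ring of four atoms at the transition state. No hydrogen moves. As drawn, the product `[H]/N=[C:6](\[NH-:7])[N@@H+:9](C)[C:2](=C)C` carries a formal negative charge on N7 and a formal positive charge on N9.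

The forecaster reasoned that separating these charges in a medium with nothing around the molecule would be costly. It reasoned that the reactant is a neutral, conjugated molecule, so that the product should lie high above it. From this the forecaster inferred that the transition state would stand close to the product in character. The forecaster argued that a trigonal alkene carbon could bridge two nitrogens only awkwardly, and that the nitrogen lone pairs would be engaged in conjugation with C6. The forecaster judged that the small ring, the lost conjugation and the charge separation should together make the barrier very high. For the geometry it expected the breaking bond to be clearly stretched. The forming bond was expected to be the shorter of the two while still short of its final length.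

Now the calculation, geometry first. It places N7-C2 at 1.41 Å at the reactant end of the path and N9-C2 at 1.47 Å at the product end of the path, the two ordinary bonds between which the group travels. At the saddle point the calculation gives 1.69 Å for N9-C2 and 1.78 Å for N7-C2 at the transition state. For what comes next, the charges are IAO charges and the bond orders are of Wiberg's kind, in the IAO basis, at B3LYP-D3(BJ)/def2-SVP. The calculation gives an N9-C2 bond order of 0.67 at the transition state and an N7-C2 bond order of 0.55. Expressed as progress, N9-C2 stands at 70% of its change in bond order, and N7-C2 stands at 49% of its change in bond order. The two bonds to C6 respond as well: the calculation gives an N9-C6 bond order of 0.86 and an N7-C6 bond order of 1.33. The charges speak to the separation that the drawn product shows. On the nitrogen that is left, the calculation gives a charge of -0.34 e on N7 at the reactant end of the path and a charge of -0.47 e on N7 at the transition state. On the nitrogen that receives the group, it gives a charge of -0.34 e on N9 at the reactant end of the path and a charge of -0.15 e on N9 at the transition state. As for the course of the path, along the path the bonds change in one stage.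

The energies need a convention: what follows is electronic energy at M06-2X/def2-TZVP on geometries from B3LYP-D3(BJ)/def2-SVP in the gas phase wherever nothing else is named, with each barrier counted from the minimum at the reactant end of the path. The calculation gives a reaction energy of 31.8 kcal/mol in electronic energy between the minima at the two ends of the path at M06-2X/def2-TZVP//B3LYP-D3(BJ)/def2-SVP in the gas phase. For the climb to the four-membered ring it gives a barrier of 67.2 kcal/mol in electronic energy above the minimum at the reactant end of the path at M06-2X/def2-TZVP//B3LYP-D3(BJ)/def2-SVP in the gas phase.

The guesses can now be taken one at a time. On the height of the climb, the blind forecast of 65.0 kcal/mol for the barrier in electronic energy above the minimum at the reactant end of the path at M06-2X/def2-TZVP//B3LYP-D3(BJ)/def2-SVP in the gas phase came out 2.2 kcal/mol too low. On the place of the saddle point along the path, the blind forecast that the transition state would be late does not hold: the transition state is central. On the forming bond, the blind forecast of 1.95 Å for N9-C2 at the transition state came out 0.26 Å too long. On the breaking bond, the forecast of 2.15 Å for N7-C2 came out 0.37 Å too long.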